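How far along its path does the saddle point of this step lie, and does the step go with its class?

Begin with the ring of atoms in which the bonds change, and for that we need the reaction as drawn: `C[N-:7][N+:9]#[C:6]C(F)(F)F.[CH:8]#[CH:3]>>C[n:7]1[n:9][c:6](C(F)(F)F)[cH:8][cH:3]1`. At the saddle point the reacting atoms form a ring of five atoms: C6, N9 and N7 from the left-hand molecule, C8 and C3 from its partner. The step drawn here, read from left to right, is a 1,3-dipolar cycloaddition of a nitrile imine to an alkyne.

Now take the left-hand molecule atom by atom. Its reacting part is a chain of three atoms, N7, N9 and C6. N7 carries a methyl group and the formal negative charge. N9, in the middle, carries the formal positive charge and no group of its own. C6 is joined to N9 by a triple bond and carries the trifluoromethyl group, so three fluorine atoms sit on the carbon next to C6. The partner is acetylene: C8 and C3 are joined by a triple bond, and each carries one hydrogen and nothing else.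

Walk round the ring once: C6 to N9, N9 to N7, N7 to C3, C3 to C8, and C8 back to C6. Three of those links exist in the reactants, and two are new. C6-C8 is a new bond, joining the carbon that bears the trifluoromethyl group to one acetylene carbon. N7-C3 is a new bond, joining the nitrogen that bears the methyl group to the other acetylene carbon.

The three old links stay in place. C6-N9 is a triple bond in the reactant and, in the Kekulé form of the product, drops to a double bond. C8-C3 is also a triple bond in the reactant and drops to a double bond. N9-N7 is drawn as a single bond on both sides of the arrow.

The product is a pyrazole. N7 keeps its methyl group and is bonded to N9 and C3. C6 keeps its trifluoromethyl group and is bonded to N9 and C8. C8 and C3 each keep their one hydrogen, and the drawing of the product carries no formal charges.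

How far a bond has come means the share that it has made of its change in Wiberg bond order between the path's two ends; energies are electronic, at B3LYP-D3(BJ)/def2-SVP, in the gas phase, counted from the complex of the two partners. 7.7 kcal/mol is the barrier, -114.5 kcal/mol the reaction energy. At the saddle point C6-C8 measures 2.30 Å (bond order 0.22) and N7-C3 measures 2.53 Å (bond order 0.17). At the saddle point the two forming bonds have come 15% of their way on the mean; its class, 149 steps computed alike, has a median of 15%, with eight of ten from 13% to 17%: this step lies inside that span. Up to a reaction energy of -107.9 kcal/mol, their median, these steps make up the more downhill half, with saddle points at a median of 14%; the other half at 16%: in this class the two halves do not part clearly; this step is of the more downhill half. Beside two other classes computed alike, from the most downhill on, each with its median reaction energy and the median of how far the bonds have come at its saddle points: this step's class, 149 steps: -107.9 kcal/mol, 15%; a six-electron ring closure of a dienylketene to a cyclohexa-2,4-dienone, 94 steps: -28.2 kcal/mol, 28%; a 1,3-dipolar cycloaddition of nitrous oxide to an alkene, 71 steps: +0.9 kcal/mol, 42%. At the more reliable ωB97M-V/def2-TZVP the median reaction energy for the 1,3-dipolar cycloaddition of nitrous oxide to an alkene would be about -5 kcal/mol in place of +0.9 kcal/mol, so over half of the steps counted for it are downhill, not uphill.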